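`C=[CH:5][N:6](C)C.[H]/[N:2]=[CH:4]/N`

Notes to self on this step. In the first molecule, C5 is the inner carbon of a vinyl group and carries N6, which also bears two methyl groups. In the second, C4 is double-bonded to N2; C4 also carries an amino group and a hydrogen, and N2 carries a hydrogen.

As drawn, the reaction is `C=[CH:5][N:6](C)C.[H]/[N:2]=[CH:4]/N>>C=[CH:5][NH:2][C@H:4](N)[N:6](C)C`.

Going through the two sides atom by atom: N6-C4 forms, C5-N2 forms, N6-C5 breaks, and C4-N2 drops to a single bond. That makes two bonds formed and one broken. In the product, the dimethylamino group is on C4 and the vinyl group is on N2. At the saddle point the reacting atoms form a ring of four atoms: N6, C5, N2 and C4.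

The saddle point and the minima on both sides were optimised at B3LYP-D3(BJ)/def2-SVP. What does it cost to reach that saddle point? How far does the number differ from level to level on these structures?

Energies are given in electronic energy at B3LYP-D3(BJ)/def2-SVP in the gas phase, unless something else is named, and a barrier is counted from the separated molecules.

Starting at the geometry's own level, the calculation finds a barrier of 58.9 kcal/mol in electronic energy above the separated molecules at B3LYP-D3(BJ)/def2-SVP in the gas phase.

Every other level is a single point on these same structures. Their names suggest an order: the level with the same basis set comes first, then the two levels that share another basis set.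

The first single point yields a barrier of 66.2 kcal/mol in electronic energy above the separated molecules at B3LYP/def2-SVP//B3LYP-D3(BJ)/def2-SVP in the gas phase. Going from B3LYP-D3(BJ)/def2-SVP to B3LYP/def2-SVP//B3LYP-D3(BJ)/def2-SVP, in electronic energy in the gas phase, raises the barrier, counted from the separated molecules, by 7.2 kcal/mol.

Now for the pair with the shared basis set. One of the two single points gives a barrier of 58.8 kcal/mol in electronic energy above the separated molecules at M06-2X/def2-TZVP//B3LYP-D3(BJ)/def2-SVP in the gas phase. Going from B3LYP-D3(BJ)/def2-SVP to M06-2X/def2-TZVP//B3LYP-D3(BJ)/def2-SVP, in electronic energy in the gas phase, moves the barrier, counted from the separated molecules, by 0.1 kcal/mol, which counts as about the same.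

The other member of the pair gives a barrier of 58.8 kcal/mol in electronic energy above the separated molecules at ωB97M-V/def2-TZVP//B3LYP-D3(BJ)/def2-SVP in the gas phase. Going from B3LYP-D3(BJ)/def2-SVP to ωB97M-V/def2-TZVP//B3LYP-D3(BJ)/def2-SVP, in electronic energy in the gas phase, moves the barrier, counted from the separated molecules, by 0.1 kcal/mol, which counts as about the same.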